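Let us put the step on the board and look at it for a while: `C1(C(/[CH:2]=[C:9](\c2ccc(cc2)CC)[O:7][CH2:1][CH:4]=[CH2:5])=O)CCOCC1>>c1(CC)ccc([C:9](=[O:7])[C@H:2](C(=O)C2CCOCC2)[CH2:5][CH:4]=[CH2:1])cc1`.

On seeing it the forecaster thought that the vinyl part was the enol form of a diketone locked as its allyl ether. This is the Claisen rearrangement of an allyl enol ether. We read the drawing together. In the reactant, O7 joins C9 to the allyl group through C1, and the allyl group has its double bond between C4 and C5. C9 carries the ethyl-substituted benzene ring and is double-bonded to C2. C2 carries an acyl group, and that acyl group bears a six-membered ring with one oxygen atom in it. Between the two drawings, C1-O7 breaks and C5-C2 forms. O7-C9 rises to a double bond and C9-C2 becomes a single bond. On the allyl side, C4-C1 becomes a double bond and C5-C4 turns into a single bond.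

What height and what lengths did the forecaster reach from this? The aryl ring on C9 should help stabilise the developing electron-rich fragment and the partial positive character, and that should lower the barrier. The forecaster argued that the acyl group on C2 would make the departing fragment a stabilised enolate-like unit, and that this would also help bond breaking. It reasoned that the same group would cost some conjugation in the reactant and would make C2 less nucleophilic. The forecaster concluded that the net effect of the two groups would be a reduced barrier. For the geometry the forecaster pictured a transition state of dissociative character. It reasoned that bond breaking would outrun bond making. C1-O7 should stretch somewhat further than in the parent system, and C5-C2 should remain long because the stabilised carbon C2 would bond late.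

Let us turn to what the calculation holds. Behind both energies and geometries stands OrbMol v2, which is a neural network potential. Energies are gas-phase electronic energy, measured from the path's first minimum.

How high is the climb? The reactant faces a 30.0 kcal/mol barrier. The blind forecast of 26.0 kcal/mol for the barrier came out 4.0 kcal/mol too low. For the step as a whole we write down a reaction energy of -20.2 kcal/mol, between the minima at either end. The path began from a single initial conformer.

Now we draw the saddle point itself, and we ask how far each bond has come. The bond orders are Wiberg values, from GFN2-xTB. The two bonds drawn as forming and breaking appear as C5-C2 with a bond order of 0.33 at the saddle point and C1-O7 with a bond order of 0.45. Around C9 we note C9-C2 with a bond order of 1.36 and O7-C9 with a bond order of 1.37. On the allyl side the board gets C4-C1 with a bond order of 1.37 and C5-C4 with a bond order of 1.54.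

Lengths come next, with the ether bond of the reactant on the left of the board: C1-O7 at 1.43 Å at the path's start. Beside it we write C1-O7 at 1.89 Å in the transition state. The guess of 2.05 Å for C1-O7 lay 0.16 Å too long. For the new carbon-carbon bond we put the product on the right of the board: C5-C2 at 1.54 Å at the path's end. Beside it we write C5-C2 at 2.21 Å in the transition structure. The guess of 2.30 Å for C5-C2 was 0.09 Å too long. The potential aims to copy ωB97M-V with def2-TZVPD. A correction fitted to DFT on steps of this kind lowered the energy of the saddle point by three tenths of a kcal/mol.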